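The forecaster could see the two structures, the bonds that change, the level and the medium. It could see no number of the calculation.

What is the step? As drawn, it is `Fc1c(F)c(F)c(/[CH:6]=[CH:3]/[O:5][CH2:4][CH:2]=[CH2:1])c(F)c1F>>Fc1c(F)c(F)c([C@@H:6]([CH2:1][CH:2]=[CH2:4])[CH:3]=[O:5])c(F)c1F`. The step drawn here, read from left to right, is a Claisen-type [3,3]-sigmatropic rearrangement of an allyl vinyl or allyl aryl ether, sulfide or amine.

What do the structures show? C6 carries the pentafluorophenyl ring and is double-bonded to C3. C3 is joined to O5, and O5 is joined to C4 of the allyl part. C6-C1 forms and O5-C4 breaks. C3-O5 rises to a double bond and C6-C3 drops to a single bond. C4-C2 rises to a double bond and C2-C1 drops to a single bond. The reacting atoms form a ring of six atoms, and its shape at the saddle point is a boat.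

How high should the barrier be? The forecaster reasoned from the chair barrier of a parent allyl vinyl ether. It reasoned that a boat should cost more than a chair, because of eclipsing and poorer overlap. It reasoned that the aryl conjugation lost on leaving the reactant should add to the barrier.

What should the two bonds look like at the saddle point? The forecaster expected the C6 end to bond only weakly to C1, because the aryl group would stabilise that terminus. The forecaster reasoned that with an unsubstituted allyl part O5-C4 cleavage should be fairly advanced.

Where should the saddle point lie along the path? The forecaster reasoned that the step would be exothermic, trading a carbon-carbon pi bond and a carbon-oxygen single bond for a carbon-oxygen double bond and a carbon-carbon single bond. The forecaster concluded that this balance would make the transition state central.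

How high is the barrier in the calculation? Energies are given in electronic energy with zero-point energy at M06-2X/def2-TZVP//B3LYP-D3(BJ)/def2-SVP in the gas phase and a barrier is counted from the minimum at the reactant end of the path, unless something else is named. With the saddle point and the minima on both sides kept as optimised at B3LYP-D3(BJ)/def2-SVP, the barrier in electronic energy with zero-point energy above the minimum at the reactant end of the path in the gas phase comes to 28.9 kcal/mol at B3LYP-D3(BJ)/def2-SVP, 27.7 kcal/mol at B3LYP-D3(BJ)/6-31G(d), 36.9 kcal/mol at M06-2X/6-31G(d), 30.8 kcal/mol at PBE0-D3(BJ)/def2-TZVP and 36.4 kcal/mol at M06-2X/def2-TZVP. The blind forecast of 32.0 kcal/mol for the barrier in electronic energy with zero-point energy above the minimum at the reactant end of the path at M06-2X/def2-TZVP//B3LYP-D3(BJ)/def2-SVP in the gas phase turned out 4.4 kcal/mol too low.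

What does the whole step release? For the whole step, the calculation gives a reaction energy that comes to -9.9 kcal/mol in electronic energy with zero-point energy between the minima at the two ends of the path at M06-2X/def2-TZVP//B3LYP-D3(BJ)/def2-SVP in the gas phase.

Does a continuum medium move the barrier? The barrier, counted from the reactant at its lowest located minimum, falls by 1.7 kcal/mol on the way from the gas phase into a conductor-like polarizable continuum model of acetonitrile, at B3LYP-D3(BJ)/def2-SVP, in electronic energy. The barrier, counted from the reactant at its lowest located minimum, moves by 0.9 kcal/mol on the way from the gas phase into a conductor-like polarizable continuum model of toluene, at B3LYP-D3(BJ)/def2-SVP, in electronic energy: the two values count as about the same.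

How long are the two bonds? The path starts with O5-C4 measuring 1.43 Å at the reactant end of the path. The saddle point has O5-C4 measuring 2.02 Å at the transition state. The forecast of 1.95 Å for O5-C4 turned out 0.07 Å too short, which counts as a hit. The same structure has C6-C1 measuring 2.45 Å. The forecast of 2.35 Å for C6-C1 turned out 0.10 Å too short, which counts as a hit. The path closes with C6-C1 measuring 1.56 Å at the product end of the path.

Bond orders are Wiberg bond orders in the IAO basis and charges are IAO charges, at B3LYP-D3(BJ)/def2-SVP. How far has each bond come? The two bonds carry a C6-C1 bond order of 0.26 at the transition state and an O5-C4 bond order of 0.35. In terms of progress, C6-C1 has covered 27% of the way to its product bond order. For the breaking bond, O5-C4 has covered 63% of the way to its product bond order. The two forming and breaking bonds have made 45% of their change in bond order on average. The optimised structure has a synchronicity of 0.60 at the transition state. As for the sequence, along the path O5-C4 changes before C6-C1. The path has a single stage. The blind forecast that the transition state would be central holds: the saddle point is central.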